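`CC(C)(C)[C@@H:8]1[CH:3]=[CH:9][CH2:4][S:7]1(=O)=O`

Two bonds have to break in this step, C8-S7 and C4-S7, and both end at the sulfur atom S7. The reactant `CC(C)(C)[C@@H:8]1[CH:3]=[CH:9][CH2:4][S:7]1(=O)=O` is a five-membered ring of C8, C3, C9, C4 and S7, with a tert-butyl group on C8 and two oxygen atoms on S7. With both bonds gone, S7 departs with its two oxygen atoms as sulfur dioxide, `O=S=O`, and the four ring carbons remain as the open chain of the diene `CC(C)(C)/[CH:8]=[CH:3]/[CH:9]=[CH2:4]`. The carbon chain C8, C3, C9, C4 is already joined in the ring; what differs between the two sides is the bond orders along it. C3-C9 drops to a single bond, whereas C8-C3 and C9-C4 each rise to a double bond. The tert-butyl group stays on C8, at one end of the diene, and C4 becomes the methylene end.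

The saddle point of this step and the minima on both sides were optimised at B3LYP-D3(BJ)/def2-SVP; each further level in this account is a single point on those geometries. How high is the barrier to this loss of sulfur dioxide? How far does that number differ from one level to the next, and what reaction energy stands at each level? Unless something else is named, an energy here is an electronic energy at B3LYP-D3(BJ)/def2-SVP in the gas phase, and a barrier is counted from the reactant at its lowest located minimum.

Three further levels enter, taken one basis set after another within one functional and then with a second functional. For the first of these, going from B3LYP-D3(BJ)/def2-SVP to M06-2X/6-311+G(d,p)//B3LYP-D3(BJ)/def2-SVP, in electronic energy in the gas phase, raises the barrier, counted from the reactant at its lowest located minimum, by 7.7 kcal/mol. For the second, going from B3LYP-D3(BJ)/def2-SVP to M06-2X/def2-TZVP//B3LYP-D3(BJ)/def2-SVP, in electronic energy in the gas phase, raises the barrier, counted from the reactant at its lowest located minimum, by 10.5 kcal/mol. For the third, going from B3LYP-D3(BJ)/def2-SVP to PBE0-D3(BJ)/def2-SVP//B3LYP-D3(BJ)/def2-SVP, in electronic energy in the gas phase, raises the barrier, counted from the reactant at its lowest located minimum, by 7.3 kcal/mol.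

The barriers themselves come next, in the same order of levels, headed by the level of the geometries. On the geometries optimised at B3LYP-D3(BJ)/def2-SVP, the saddle point's and those of the minima on both sides, the barrier in electronic energy above the reactant at its lowest located minimum in the gas phase comes to 18.3 kcal/mol at B3LYP-D3(BJ)/def2-SVP, 26.1 kcal/mol at M06-2X/6-311+G(d,p), 28.9 kcal/mol at M06-2X/def2-TZVP and 25.7 kcal/mol at PBE0-D3(BJ)/def2-SVP.

Now the two sides of the step: the ring on one side, the diene and sulfur dioxide on the other. At the head of the series stands a reaction energy of 8.7 kcal/mol in electronic energy between the separate, relaxed molecules of the two sides at B3LYP-D3(BJ)/def2-SVP in the gas phase. Next comes a reaction energy of 13.5 kcal/mol in electronic energy between the separate, relaxed molecules of the two sides at M06-2X/6-311+G(d,p)//B3LYP-D3(BJ)/def2-SVP in the gas phase. The second single point yields a reaction energy of 15.4 kcal/mol in electronic energy between the separate, relaxed molecules of the two sides at M06-2X/def2-TZVP//B3LYP-D3(BJ)/def2-SVP in the gas phase. The series closes with a reaction energy of 19.7 kcal/mol in electronic energy between the separate, relaxed molecules of the two sides at PBE0-D3(BJ)/def2-SVP//B3LYP-D3(BJ)/def2-SVP in the gas phase.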